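`CC(C)/[CH:1]=[S+:6]/[O-:5].CC[C:3](C)=[CH2:4]>>CC[C@@:3]1(C)[O:5][S:6][C@H:1](C(C)C)[CH2:4]1`

`CC(C)/[CH:1]=[S+:6]/[O-:5].CCO[C:3](C)=[CH2:4]>>CCO[C@:3]1(C)[O:5][S:6][C@@H:1](C(C)C)[CH2:4]1`

The pair shown is made of two reactions of a single class: from left to right as drawn, a 1,3-dipolar cycloaddition of a sulfine (a thiocarbonyl oxide) to an alkene each time.

One group separates the two structures: the ethyl member has an ethyl group on C3 of the alkene, and the ethoxy member has an ethoxy group on that atom, bonded to C3 through its oxygen. The left-hand side of each reaction holds two separate molecules. One is the sulfine, common to both members, in which C1 bears an isopropyl group and a double bond to S6, and S6, formally positive, bears O5, formally negative. The other is the alkene, with C3 doubly bonded to the methylene carbon C4 and bearing a methyl group beside the varied group. The right-hand side of each reaction holds one molecule, a five-membered ring running through C1, S6, O5, C3 and C4, with no formal charges. Two bonds are new on the right-hand side: C1-C4 forms and O5-C3 forms. C1-S6 drops to a single bond, and C4-C3 drops to a single bond. The varied group sits on C3 on both sides of each reaction, on an atom whose bonds change. In the ring of the ethoxy member, C3 bears two oxygen atoms: O5 and the oxygen of the ethoxy group.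

Two reaction energies within 1.0 kcal/mol of each other are too close to call; otherwise the more negative one is named as the lower; gas phase and electronic energy are common to the four reaction energies; both reaction energies are defined alike: the difference between the separate, relaxed molecules of the two sides, with the left-hand side subtracted; the same structures, those optimised at B3LYP-D3(BJ)/def2-SVP, are used at both levels. The reaction energies at B3LYP-D3(BJ)/def2-SVP are -47.0 kcal/mol (the ethyl member) and -48.8 kcal/mol (the ethoxy member): the ethoxy member is lower in reaction energy by 1.8 kcal/mol. For the reaction energy at ωB97M-V/def2-TZVP the calculation returns -38.7 kcal/mol for the ethyl member and -40.1 kcal/mol for the ethoxy member, so that the ethoxy member lies 1.4 kcal/mol lower. The difference, the ethoxy member's reaction energy less the ethyl member's, is itself a reaction energy: that of a formal exchange, the ethoxy member's reaction run forwards and the ethyl member's run backwards. The ethyl member's reaction energy shifts by +8.3 kcal/mol between B3LYP-D3(BJ)/def2-SVP and ωB97M-V/def2-TZVP; the ethoxy member's shifts by +8.7 kcal/mol; the difference between the two changes by 0.4 kcal/mol, from -1.8 kcal/mol to -1.4 kcal/mol. For 480 pairs from 376 reactions of the class, 0.8 kcal/mol is the median size of a difference's change, 8.2 kcal/mol that of a reaction energy's shift; in eight pairs out of ten the change is 1.7 kcal/mol or less; 374 pairs can be ranked at B3LYP-D3(BJ)/def2-SVP, and at ωB97M-V/def2-TZVP the ranking is unchanged in 318, reversed in 3 and lost, as too close, in 53; that count includes this pair. Given a further pair from this class, the difference at ωB97M-V/def2-TZVP can be put equal to the one at B3LYP-D3(BJ)/def2-SVP, a rule that is off by 1.7 kcal/mol or less eight times out of ten; in 318 of the 374 ranked pairs the lower member stays the same; one reaction energy alone shifts by 8.2 kcal/mol in the median, at least double the 0.8 kcal/mol of a difference; agreement between the two settings is counted; the accuracy of either level is a separate matter. Held against that rule, this pair's difference changes by 0.4 kcal/mol, within the rule's 1.7 kcal/mol; and the ethoxy member keeps the lower reaction energy from B3LYP-D3(BJ)/def2-SVP to ωB97M-V/def2-TZVP.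

How often such an estimate holds was counted on some computed cases of the class; for further cases it may hold less often.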